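`C[C:2](=[CH2:4])[C:8](F)=[CH2:9].C1CC([CH:1]=[O:6])C1`

The diene `[CH2:4]=[C:2](C)[C:8](=[CH2:9])F` has a methyl group on C2 and a fluorine on C8, its two inner carbons, and its two ends, C4 and C9, are methylene carbons. The aldehyde partner has its carbonyl carbon C1 doubly bonded to O6, and C1 also bears the group that varies: a cyclobutyl ring in `O=CC1CCC1`, a difluoromethyl group in `O=CC(F)F`. The cyclobutyl member is drawn as `C[C:2](=[CH2:4])[C:8](F)=[CH2:9].C1CC([CH:1]=[O:6])C1>>C[C:2]1=[C:8](F)[CH2:9][O:6][C@@H:1](C2CCC2)[CH2:4]1`. C4-C1 forms and C9-O6 forms, C1-O6, C2-C4 and C8-C9 drop to single bonds, and C2-C8 rises to a double bond. The product of that member, `CC1=C(F)CO[C@@H](C2CCC2)C1`, is a six-membered ring with one oxygen. The varied group sits directly on a carbon that gains a bond.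

The forecaster pictured the diene as moderately electron-rich and expected the barrier to fall as the carbonyl partner became more electron-poor. The cyclobutyl group should act as an ordinary alkyl substituent and leave the aldehyde a weak dienophile. The difluoromethyl group should pull electron density from C1 through its two fluorines and make the carbonyl carbon a much better acceptor. The forecaster also thought that the smaller size of the difluoromethyl group could only help. The forecaster concluded that the difluoromethyl member would have the lower barrier and guessed a definite size for the gap.

Energies are given in electronic energy at ωB97M-V/def2-TZVP//B3LYP-D3(BJ)/def2-SVP in the gas phase and a barrier is counted from the separated molecules, unless something else is named. The members are compared by their exo transition states, and the endo ones are left out. The blind forecast that the difluoromethyl member would have the lower barrier holds: the barrier in electronic energy above the separated molecules at ωB97M-V/def2-TZVP//B3LYP-D3(BJ)/def2-SVP in the gas phase for the cyclobutyl member, 28.3 kcal/mol, is higher than that for the difluoromethyl member, 21.2 kcal/mol. On the size of the gap, the blind forecast of 4.0 kcal/mol for the gap by which the difluoromethyl member would lie below the other, both barriers taken in electronic energy above the separated molecules at ωB97M-V/def2-TZVP//B3LYP-D3(BJ)/def2-SVP in the gas phase, came out 3.1 kcal/mol too small. From one member to the other, the barrier in electronic energy above the separated molecules at ωB97M-V/def2-TZVP//B3LYP-D3(BJ)/def2-SVP in the gas phase of the cyclobutyl member lies 7.1 kcal/mol above that of the difluoromethyl member.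

The transition states come next. The bond orders are of Wiberg's kind, in the IAO basis and the charges are IAO charges, at B3LYP-D3(BJ)/def2-SVP. On the position along the path, the transition state is central in both members. The varied group stands on C1. The next bond to ask about is C4-C1, then C9-O6, and then the atoms at their ends. Across the pair, the two members are about the same in the share of its change in bond order that C4-C1 has made, the share of its change in bond order that C9-O6 has made, the charge on C4, the charge on C9 and the charge on O6, all at the transition state. Within the difluoromethyl member, at the transition state of the difluoromethyl member, C9-O6 is less advanced than C4-C1. At C1 itself, the atom that carries the varied group, the charge on C1 at the transition state of the cyclobutyl member, 0.16 e, is more positive than that at the transition state of the difluoromethyl member, 0.12 e.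

The step ends at the ring products, and for these the reaction energy in electronic energy between the separate, relaxed molecules of the two sides at ωB97M-V/def2-TZVP//B3LYP-D3(BJ)/def2-SVP in the gas phase for the cyclobutyl member, -27.4 kcal/mol, is higher than that for the difluoromethyl member, -32.9 kcal/mol. Beside the barriers above stands a second pair, in which the barrier in electronic energy above the separated molecules at B3LYP-D3(BJ)/def2-SVP in the gas phase for the difluoromethyl member, 14.1 kcal/mol, is lower than that for the cyclobutyl member, 22.9 kcal/mol.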